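`COC(=O)[N-:1]/[N+:8](C)=[N:7]/C.Cl[C:6]#[CH:5]>>COC(=O)[N:1]1[N:8](C)[N:7](C)[C:6](Cl)=[CH:5]1`

`COC(=O)[N-:1]/[N+:8](C)=[N:7]/C.FC(F)(F)[C:6]#[CH:5]>>COC(=O)[N:1]1[N:8](C)[N:7](C)[C:6](C(F)(F)F)=[CH:5]1`

One class holds both reactions shown: taken from left to right as drawn, either one is a 1,3-dipolar cycloaddition of an azimine to an alkyne.

Both the chloro member and the trifluoromethyl member start from the same azimine, a chain of three nitrogens, and both end in a ring of five atoms with a methyl group on N7, a methyl group on N8 and a methoxycarbonyl group on N1. On the left-hand side, N1 carries the methoxycarbonyl group and a negative formal charge, N8 carries its methyl group and a positive formal charge, and N7 carries the other methyl group. Beside the azimine stands a terminal alkyne, with a triple bond joining C6 and C5 and a hydrogen on C5.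

The right-hand side is one neutral molecule, and its ring runs N1, N8, N7, C6, C5. It has two bonds that the left-hand side has not: N7-C6 and N1-C5. N7-N8 drops to a single bond. C6-C5, a triple bond on the left, is a double bond on the right. The formal charges on N1 and N8 are gone. Every pair of atoms joined on the left is still joined on the right.

The one group that is changed sits on C6: a chlorine atom in the chloro member, and a trifluoromethyl group, joined through its carbon, in the trifluoromethyl member. On the left-hand side, that group stands directly on an alkyne carbon whose bonds change. On the right-hand side, it stands on that same atom, now a ring carbon bonded to N7 and double-bonded to C5.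

A reaction energy is, for both members, the difference between the separate, relaxed molecules of the two sides, left-hand side subtracted from right-hand side; lower means more negative or less positive, and a lower member is named only where the two differ by more than 1.0 kcal/mol; the four reaction energies are electronic energies, computed for the gas phase; the structures of reactants and products were optimised once, at B3LYP-D3(BJ)/def2-SVP, and both levels use them.

At M06-2X/def2-TZVP, -65.6 kcal/mol is computed as the reaction energy of the chloro member, -67.3 kcal/mol as that of the trifluoromethyl member; the difference comes to 1.7 kcal/mol, and the lower value belongs to the trifluoromethyl member.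

The chloro member has a reaction energy of -68.6 kcal/mol at ωB97M-V/def2-TZVP, the trifluoromethyl member one of -68.9 kcal/mol; with a difference of 0.3 kcal/mol no lower member is named.

The difference, the trifluoromethyl member's reaction energy less the chloro member's, is itself a reaction energy: that of a formal exchange, the trifluoromethyl member's reaction run forwards and the chloro member's run backwards.

The shifts from M06-2X/def2-TZVP to ωB97M-V/def2-TZVP are -3.0 kcal/mol (the chloro member) and -1.6 kcal/mol (the trifluoromethyl member); with its sign, the difference is -1.7 kcal/mol before and -0.3 kcal/mol after the change, 1.4 kcal/mol apart.

For 570 pairs from 377 reactions of the class, the median shift of a reaction energy is 2.8 kcal/mol in size, the median change of a difference 0.3 kcal/mol; eight in ten differences change by 0.7 kcal/mol or less; of 473 pairs with a lower member at M06-2X/def2-TZVP, that member is still the lower at ωB97M-V/def2-TZVP in 444, the other one in none, and the call is too close in 29; this pair is part of that count.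

Looking ahead to the next pair of this class, the difference at M06-2X/def2-TZVP is kept as the estimate at ωB97M-V/def2-TZVP, with 0.7 kcal/mol either way covering eight cases out of ten; in 444 of the 473 ranked pairs the lower member stays the same; single reaction energies are shifted at least twice as much, 2.8 kcal/mol against 0.3 kcal/mol in the median; what is measured is the change of level, not the error of either level.

Carried over unchanged, this pair's difference would be off by 1.4 kcal/mol, outside the 0.7 kcal/mol allowed; at M06-2X/def2-TZVP the lower reaction energy belongs to the trifluoromethyl member; at ωB97M-V/def2-TZVP the call is too close.

How often such an estimate holds was counted on some computed cases of the class; for further cases it may hold less often.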